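`C[N:1]1[C:5](=[O:10])[C:7](=O)[CH:3]=[C:8]1C(F)(F)F>>C/[N:1]=[C:8](\C(F)(F)F)[CH:3]=[C:7]=O.[C-:5]#[O+:10]`

`C[N:1]1[C:5](=[O:10])[C:7](=[O:6])[CH:3]=[C:8]1c1ccc(Cl)cc1>>C/[N:1]=[C:8](\c1ccc(Cl)cc1)[CH:3]=[C:7]=[O:6].[C-:5]#[O+:10]`

As drawn, from left to right, either reaction is a loss of carbon monoxide from a pyrrole-2,3-dione to an imidoylketene.

The single change between the two structures is the group on C8: a trifluoromethyl group in the trifluoromethyl member, a 4-chlorophenyl group in the 4-chlorophenyl member. The rest of the drawing is common to both. Each reactant is a five-membered ring built from N1, C5, C7, C3 and C8. N1 carries a methyl group. C5 and C7 are adjacent carbonyl carbons, C5 bearing O10 and C7 bearing the other oxygen. C3 carries the one ring hydrogen and is joined to C8 by a double bond.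

In either member two bonds break, N1-C5 and C5-C7, and no bond forms between atoms that were apart. C5 and O10 thereby leave the ring as one unit, and C5-O10, drawn double in the reactant, is drawn triple in the departing molecule. The four other ring atoms stay connected as an open chain running N1, C8, C3, C7. Along this chain N1-C8 rises to a double bond, C3-C8 drops to a single bond and C7-C3 rises to a double bond.

No bond to C8 breaks: the atom keeps its three neighbours, and it is next to N1, one end of the breaking N1-C5. The products are carbon monoxide and an open-chain imidoylketene, with the methyl group on N1, the varied group on C8 and the oxygen on C7.

At 1.0 kcal/mol or less a gap counts as too close to call; the numbers compared are barriers at B3LYP-D3(BJ)/def2-SVP in the gas phase; no structure is optimised anew for the other kind of energy: geometries and harmonic frequencies are those of B3LYP-D3(BJ)/def2-SVP; for either member a barrier is the height above the reactant at its lowest located minimum; to get the zero-point-corrected energy, the harmonic vibrations' zero-point energy is added to the electronic energy. In electronic energy one finds a barrier of 43.2 kcal/mol for the trifluoromethyl member and of 45.3 kcal/mol for the 4-chlorophenyl member, a gap of 2.1 kcal/mol with the trifluoromethyl member as the lower. In the zero-point-corrected energy the barrier is 39.8 kcal/mol for the trifluoromethyl member and 41.7 kcal/mol for the 4-chlorophenyl member: the trifluoromethyl member has the lower barrier, by 1.9 kcal/mol. Going from electronic energy to the zero-point-corrected energy, the barrier of the trifluoromethyl member moves by -3.4 kcal/mol, that of the 4-chlorophenyl member by -3.6 kcal/mol; with its sign, as the 4-chlorophenyl member's barrier less the trifluoromethyl member's, the gap reads +2.1 kcal/mol and then +1.9 kcal/mol: a move of 0.2 kcal/mol. Among 202 counted pairs that 139 reactions of the class form, a gap moves by 0.1 kcal/mol in the median where a barrier moves by 3.4 kcal/mol (sizes alone), and by 0.2 kcal/mol or less in eight pairs of ten; the order that is called in electronic energy, in 139 pairs, stands in the zero-point-corrected energy in 138, is turned round in none and is too close to call in 1; this pair is among those counted. With a further pair of the class in view, the estimate of the gap in the zero-point-corrected energy is the gap in electronic energy, to within 0.2 kcal/mol in eight cases of ten; a barrier by itself moves by 3.4 kcal/mol in the median, at least twice as far as a gap (0.1 kcal/mol); these numbers leave aside how near the harmonic treatment comes to the truth. For this pair the gap's move is 0.2 kcal/mol: within the 0.2 kcal/mol that covers eight cases of ten; the pair's order holds: the trifluoromethyl member has the lower barrier in electronic energy and in the zero-point-corrected energy.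

How often such an estimate holds was counted on some computed cases of the class; for further cases it may hold less often.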